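The question is what happens, bond by bond, in the step `O=[C:3]([CH:1]=[N+:4]=[N-:9])[CH2:2]Cc1ccc(F)cc1>>[N:9]#[N:4].O=[C:3]=[CH:1][CH2:2]Cc1ccc(F)cc1`, how high its barrier stands and what its transition state looks like.

The forecaster reasoned from the first glance that C1 would lose dinitrogen as C2 moved over from C3 to C1. In the drawn reactant C1 bears the two nitrogens N4 and N9 and one hydrogen, and C3 is the carbonyl carbon, joined to both C1 and C2. C2 is a methylene carbon, and one further methylene links it to the fluorophenyl ring. On the right of the arrow N4 and N9 leave together as dinitrogen, and the organic product is a ketene. C1-N4 breaks, C2-C3 breaks, C2-C1 forms, C3-C1 rises to a double bond, and N4-N9 rises to a triple bond. The carbonyl oxygen stays on C3, and the ring, its fluorine and the chain up to C2 appear unchanged on both sides.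

The step drawn here, read from left to right, is a Wolff rearrangement.

The forecaster reasoned that dinitrogen and the ketene would supply the driving force. It judged that C1-N4 would have partial double-bond character. It argued that the carbonyl would support C1 only as long as N4 stayed attached. The forecaster concluded that a barrier would remain. It thought the migrating primary alkyl carbon an ordinary group, and it judged the fluorophenyl ring too remote to take part. The forecaster expected C2 to have started its bridging motion at the transition state and to be still near C3. From this one would expect C2-C1 to remain long at that point. C2-C3 should be stretched slightly past a normal single bond. The forecaster concluded that the transition state would be early, since C2 would stand closer to C3 than to C1 and the ketene geometry would still be far from established.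

Now to the calculation. Unless something else is named, an energy here is an electronic energy at ωB97M-V/def2-TZVP on geometries from B3LYP-D3(BJ)/def2-SVP in the gas phase, and a barrier is counted from the minimum at the reactant end of the path.

Does a continuum medium move the barrier? Going from the gas phase to the SMD (solvation model based on density) continuum model of acetonitrile at B3LYP-D3(BJ)/def2-SVP, in electronic energy, moves the barrier, counted from the reactant at its lowest located minimum, by 0.2 kcal/mol, which counts as about the same. Going from the gas phase to the SMD (solvation model based on density) continuum model of toluene at B3LYP-D3(BJ)/def2-SVP, in electronic energy, moves the barrier, counted from the reactant at its lowest located minimum, by 0.8 kcal/mol, which counts as about the same.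

What, then, does the climb itself cost in the gas phase? The barrier in electronic energy above the minimum at the reactant end of the path in the gas phase, always with the saddle point and the minima on both sides as optimised at B3LYP-D3(BJ)/def2-SVP, comes to 43.3 kcal/mol at B3LYP-D3(BJ)/def2-SVP, 39.7 kcal/mol at M06-2X/6-31G(d), 36.9 kcal/mol at M06-2X/def2-TZVP, 42.3 kcal/mol at PBE0-D3(BJ)/def2-TZVP and 32.9 kcal/mol at ωB97M-V/def2-TZVP. The blind forecast of 26.0 kcal/mol for the barrier in electronic energy above the minimum at the reactant end of the path at ωB97M-V/def2-TZVP//B3LYP-D3(BJ)/def2-SVP in the gas phase was 6.9 kcal/mol too low. For the whole step the calculation has a reaction energy of -32.1 kcal/mol in electronic energy between the minima at the two ends of the path at ωB97M-V/def2-TZVP//B3LYP-D3(BJ)/def2-SVP in the gas phase.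

The geometry of the shift comes next, beginning with the bond that C2 has to leave. The path starts with C2-C3 measuring 1.53 Å at the reactant end of the path, and the optimised saddle structure has C2-C3 measuring 1.59 Å at the transition state. The forecast of 1.62 Å for C2-C3 was 0.03 Å too long, which counts as a hit.

At the other end of the shift stands the new bond to C1. The path closes with C2-C1 measuring 1.51 Å at the product end of the path, and the computed geometry of the barrier top has C2-C1 measuring 2.22 Å at the transition state. The forecast of 2.05 Å for C2-C1 was 0.17 Å too short.

The bond to nitrogen remains. It starts as C1-N4 measuring 1.31 Å at the reactant end of the path and reaches C1-N4 measuring 2.20 Å at the transition state. The motion across the top is described by a single imaginary frequency of 272i cm-1. Of the stretching of the three forming and breaking bonds in the imaginary mode, C1-N4 makes up 73%, and of the stretching of the three forming and breaking bonds in the imaginary mode, C2-C1 makes up 24%. The path runs in one stage.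

For the electronic description of the top of the barrier, the charges are IAO charges and the bond orders are of Wiberg's kind, in the IAO basis, at B3LYP-D3(BJ)/def2-SVP. The bond order of C1-N4 at the transition state, 0.21, is smaller than that of C2-C3, 0.81. Two further bonds carry a bond order of 1.36 for C3-C1 at the transition state and a bond order of 2.96 for N4-N9. The departing nitrogen N4 has 0.26 e on N4 at the reactant end of the path, and then 0.05 e on N4 at the transition state. The carbon that gives it up has -0.29 e on C1 at the reactant end of the path, and then -0.22 e on C1 at the transition state.

How far has each bond come at the top? C1-N4 has made 84% of its change in bond order. C2-C1 has made 17% of its change in bond order, and C2-C3 has made 17% of its change in bond order. On average the three forming and breaking bonds stand at 39% of their change in bond order. The blind forecast that the transition state would be early holds: the transition state is early.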